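Look at what sits on the reacting atoms in this pair: `O=S(=O)(c1ccccc1)[CH:5]=[N+:3]=[N-:7].C/[CH:6]=[CH:1]\C=O>>C[C@H:6]1[C@H:5](S(=O)(=O)c2ccccc2)[N:3]=[N:7][C@H:1]1C=O`. The step drawn here, read from left to right, is a 1,3-dipolar cycloaddition of a diazo compound to an alkene.

The diazo compound carries a phenyl sulfonyl group straight on its carbon, C5, and the other substituent on that carbon is one hydrogen. C5 is double-bonded to N3, which carries the formal plus charge, and N3 is double-bonded to the end nitrogen, N7, which carries the formal minus charge. The alkene partner is a four-carbon aldehyde. Its double bond runs between C6 and C1, and the drawing has the methyl and formyl groups cis across it. C6 bears the methyl group and one hydrogen. C1 bears the formyl group and one hydrogen, which puts the aldehyde carbon right next to a reacting atom. The carbon-oxygen double bond of that aldehyde stands outside the bonds that change, and so do the sulfur, its two oxygens and the phenyl ring.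

Two bonds form: C5-C6 joins the sulfonyl-bearing carbon to the methyl-bearing carbon, and N7-C1 joins the end nitrogen to the formyl-bearing carbon. C5-N3 drops to a single bond, and C6-C1 drops to a single bond. N7-N3 is drawn as a double bond on both sides of the arrow. At the saddle point the reacting atoms form a ring of five atoms, and the aldehyde's carbonyl group there is s-cis to the reacting C6-C1 bond. What is new in the product is a ring closed through C5, N3, N7, C1 and C6, with both nitrogens neutral and stereocentres drawn at C1, C5 and C6.

Geometries from B3LYP-D3(BJ)/def2-SVP; on them electronic energies in the gas phase, barriers from the separated molecules. Between B3LYP/def2-SVP and B3LYP-D3(BJ)/def2-SVP this step's barrier moves by -9.6 kcal/mol: from 15.3 kcal/mol to 5.7 kcal/mol. The 633 steps of its class computed alike show -8.4 kcal/mol in the median for that change, eight of ten between -10.2 kcal/mol and -6.8 kcal/mol: this step lies inside that span. The barrier at B3LYP/def2-SVP with the class's median added came within 1.8 kcal/mol of the barrier at B3LYP-D3(BJ)/def2-SVP in eight of ten or more of these steps: allow for as much on a next step of the class. For this step the sum is 6.9 kcal/mol and the barrier at B3LYP-D3(BJ)/def2-SVP 5.7 kcal/mol: 1.2 kcal/mol apart, within the allowance.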